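Which bonds are made and broken in the step `C[CH2:5][CH:1](C)[N:4]=[CH2:6]>>C[CH:1]=[N+:4]=[CH-:6].C[CH3:5]`, and how is its barrier corrected? The steps of one class all share one pattern of changing bonds between the same elements; in this step a carbon-hydrogen bond forms, a carbon-carbon bond breaks, a carbon-hydrogen bond breaks and a carbon-nitrogen single bond becomes a double bond; the members are steps that start from one molecule, taken from two public data sets and computed anew. The sorting looks at the changing bonds and at which of them share an atom, at nothing beyond in the molecule; the members hold up to 9 non-hydrogen atoms.

The step has to make one bond, C5-H6, and break two, C6-H6 and C1-C5, while C1-N4 rises to a double bond. The reactant `[CH2:6]=[N:4][CH:1](C)[CH2:5]C` is an open-chain imine that carries no formal charge. Its nitrogen, N4, is joined by a single bond to C1 and by a double bond to the methylene end, C6. H6 is one of the two hydrogens on C6. C1 is a secondary carbon: it bears one hydrogen, a methyl group and C5. C5 is the methylene carbon of an ethyl group, with two hydrogens and a methyl group of its own. Along the chain, N4 and C1 stand between C6 and C5, three bonds apart. One molecule comes apart into two. C5 departs with its methyl group and gains H6, giving ethane, `CC`. The other product, `[CH-:6]=[N+:4]=[CH:1]C`, has the new double bond at C1, which now bears a methyl group and a hydrogen; N4 carries a formal positive charge between two double bonds, and C6, with one hydrogen, carries a formal negative charge.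

Measured from the minimum at the reactant end of the path, the two barriers share one level, B3LYP-D3(BJ)/def2-SVP in the gas phase, which also gave geometries and harmonic frequencies; in this class one molecule passes through the saddle point. At absolute zero the vibrations still hold energy, the zero-point energy; its change up to the saddle point corrects the electronic barrier. With zero-point energy the barrier of this step reads 73.1 kcal/mol, in electronic energy 78.9 kcal/mol: they differ by the correction, -5.8 kcal/mol. Over 38 counted steps of the class: a median correction of -5.7 kcal/mol, -6.3 kcal/mol to -3.9 kcal/mol for four in five; this step's correction lies inside that range. With 5.7 kcal/mol taken off, the electronic barrier met the barrier with zero-point energy within 1.8 kcal/mol in at least four of five counted steps; the same serves for a further step of the class. 78.9 kcal/mol less 5.7 kcal/mol leaves 73.2 kcal/mol; computed: 73.1 kcal/mol; the gap, 0.1 kcal/mol, lies inside the margin.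

How often such an estimate holds was counted on some computed cases of the class; for further cases it may hold less often.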